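For the step `c1(cc(Cn2[c:4]([Cl:5])nc3c2ncnc3N(C)C)ccc1)N.C[S-:9]>>n1cnc2n([c:4](nc2c1N(C)C)[S:9]C)Cc1cc(N)ccc1.[Cl-:5]`, how high is the barrier, and how long are C4-S9 and C4-Cl5 at the transition state? The forecaster could see the structures and the bonds that change, and it could see no number of the calculation. What happens here is an attack of an anionic nucleophile at an aromatic carbon that bears a halogen. The substrate is a fused bicycle of a six-membered and a five-membered ring. C4 stands in the five-membered ring between two ring nitrogens and carries Cl5. One of those nitrogens bears a methylene group linked to an aminophenyl ring, and the six-membered ring bears the dimethylamino group. The methanethiolate brings S9 with its negative charge. C4-S9 forms and C4-Cl5 breaks.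

The forecaster reasoned that the two flanking nitrogens and the electron-poor pyrimidine ring would activate C4. It thought that the electron-rich five-membered ring and the dimethylamino group would blunt that activation. The partners were expected to be fairly well bound, as the thiolate could sit against the aniline hydrogens. The forecaster reasoned that much of this binding would be lost as charge moved to the ring carbon, and that this loss would raise the barrier. A sulfur anion should be a modest nucleophile in the gas phase, though a polarisable one. The forecaster judged the barrier from the balance of these effects. For the geometry, the forecaster reasoned that chloride is a good leaving group and that the transition state should be fairly central. It expected a well-formed sulfur bond there and a clearly stretched carbon-chlorine bond.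

For the energies, gas-phase electronic energy is meant, measured from the two partners' complex. Both energies and geometries come from a neural network potential, OrbMol v2. The charges and the Wiberg bond orders stem from GFN2-xTB.

The step has a barrier that comes to 8.1 kcal/mol. The blind guess of 19.0 kcal/mol for the barrier lies 10.9 kcal/mol over the calculated value. The overall step comes with a reaction energy that comes to -41.8 kcal/mol between the two end minima, the products lying together as one complex. The barrier is counted from one arrangement and conformer of the partners, and a lower one may exist.

Now the sulfur side. The product has C4-S9 measuring 1.74 Å at the path's end. The saddle point shows C4-S9 with a bond order of 0.36 at the saddle point. Its computed geometry has C4-S9 measuring 2.42 Å in the transition structure. The forecast of 2.15 Å for C4-S9 is 0.27 Å shorter than the calculated value.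

The chlorine side remains. The reactant has C4-Cl5 at 1.70 Å at the path's start. The saddle point shows C4-Cl5 with a bond order of 0.91 at the saddle. Its computed geometry has C4-Cl5 at 1.77 Å at the saddle. The forecast of 2.05 Å for C4-Cl5 is 0.28 Å longer than the calculated value. The potential approximates ωB97M-V/def2-TZVPD. The energy of the saddle point was lowered by three tenths of a kcal/mol, a correction fitted to DFT on steps of this kind.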